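How high is the barrier when the piperazine end of this molecule turns? Here is the drawing to work from: `CC[N:7](c1cccn2c(=O)c(O)c(C(=O)NCc3ccc(F)cc3)nc12)[C:3](=O)[C:2](=[O:1])[N:6]1[CH2:4]CN(C)C[CH2:5]1`. Behind both energies and geometries stands OrbMol v2, which is a neural network potential. Reading from the far end, a fluorophenyl ring hangs on a methylene group, and that methylene sits on the nitrogen of a side amide. The amide carbonyl is attached to a fused ring system with a nitrogen at the ring junction, and that system also carries a hydroxyl group and a ring carbonyl. One ring carbon of the system holds N7, which also bears an ethyl group. N7 is bonded to C3, and C3-C2 joins a pair of adjacent carbonyl groups. C2 holds O1 and N6, and N6 belongs to a piperazine ring whose opposite nitrogen carries a methyl group. C4 and C5 are the ring carbons on N6. The motion is a turn about the bond from carbon to nitrogen in a tertiary amide. Before the turn C5 stands on the side of O1, and after the turn C4 does. C5 and C4 are alike in the drawing, so any gap between the ends comes from the shape of the rest. Just one of the two paths over the top was computed. My notes leave several questions open. Which way do C4 and C5 pass O1? How far does C2-N6 stretch at the top of the path? Does N6 keep its bonds in one plane? What does the neighbouring carbonyl do? Do the end forms come out level in energy?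

First, the ring carbons. The torsion angle O1-C2-N6-C4 is about 170° before the turn, 76° at the saddle point and about -5° after the turn. The torsion O1-C2-N6-C5 runs from about 5° before the turn to -54° in the transition state and to about 175° after the turn. At the saddle point C5 and C4 straddle the carbonyl plane and lean toward O1. Now the bond itself and its nitrogen. C2-N6 is 1.42 Å in the transition structure, against 1.34 Å before the turn and 1.34 Å after the turn. The angle sum at N6 is 358° before the turn, about 340° in the transition structure and 360° after the turn. Over on the carbonyl side, C2-O1 runs from 1.22 Å before the turn to 1.20 Å at the saddle and to 1.22 Å after the turn, and C2-C3 stays at 1.54 Å throughout. At the saddle point the twist about C3-C2 (zero when flat) comes to about 40°; it is about 60° before the turn and about 45° after the turn. The potential was built to copy ωB97M-V/def2-TZVPD. With the shapes written down, I can turn to the energies. The zero is the starting form, in gas-phase electronic energy. The path from the starting form takes a climb of 24.0 kcal/mol to the saddle point. A single initial conformer lies behind the barrier. Counted from the start, the final form is 4.0 kcal/mol higher. That leaves a return barrier of 20.0 kcal/mol.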